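`C1CC1[C:1]1=[CH:9][CH:2]=[CH:8][C@@H:3]1[SiH3:5]>>C1CC1[C@:1]1([SiH3:5])[CH:3]=[CH:8][CH:2]=[CH:9]1`

`F[C:1]1=[CH:9][CH:2]=[CH:8][C@H:3]1[SiH3:5]>>F[C@:1]1([SiH3:5])[CH:9]=[CH:2][CH:8]=[CH:3]1`

Read from left to right, both reactions drawn here are of one class: each is a [1,5]-sigmatropic shift of a silyl group around a cyclopentadiene ring.

What stays the same in the cyclopropyl member and the fluoro member is the skeleton and the bond work. Each starts as a cyclopentadiene: five ring carbons, two double bonds, and one saturated carbon, C3, carrying a hydrogen and the silyl group through its silicon, Si5. In each, Si5-C3 breaks and Si5-C1 forms, and the silyl group ends up on the neighbouring ring carbon. The double bonds shift with it: C1-C9 and C2-C8 drop to single bonds, while C3-C8 and C9-C2 rise to double bonds. The one change is the group on C1: a cyclopropyl ring in the cyclopropyl member, a fluorine atom in the fluoro member. That group sits directly on a reacting atom, the carbon that takes the silicon. Each product is again a cyclopentadiene, now with C1 as its saturated carbon, bearing both the silyl group and the varied group.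

Each structure is the one optimised in the gas phase, with the solvent model added by a single-point calculation; gaps of 1.0 kcal/mol or less are left uncalled; the two barriers have the same kind of zero: the reactant at its lowest located minimum; all barriers here are electronic energies from one level, B3LYP-D3(BJ)/def2-SVP. In the gas phase the calculation gives 15.3 kcal/mol for the cyclopropyl member and 19.8 kcal/mol for the fluoro member; the cyclopropyl member's is the lower by 4.5 kcal/mol. In a conductor-like polarizable continuum model of acetonitrile the barrier is 15.2 kcal/mol for the cyclopropyl member and 19.8 kcal/mol for the fluoro member: the two lie 4.6 kcal/mol apart, and the cyclopropyl member has the lower barrier. The change from the gas phase to the conductor-like model of acetonitrile moves the cyclopropyl member's barrier by -0.1 kcal/mol and the fluoro member's by 0.0 kcal/mol: the gap (the fluoro member's barrier less the cyclopropyl member's) goes from +4.5 kcal/mol to +4.6 kcal/mol and so moves by 0.1 kcal/mol. Over 132 counted pairs, made of 107 reactions of this class, 0.1 kcal/mol is the median size of a barrier's move and 0.2 kcal/mol that of a gap's; eight of ten gaps move by 0.5 kcal/mol or less; where the gap is called in the gas phase, in 98 pairs, the order holds in the conductor-like model of acetonitrile in 95, turns in none and is too close to call in 3; the count takes in this pair too. Where a further pair of the class comes in, the gap in the conductor-like model of acetonitrile is estimated as the gap in the gas phase, plus or minus 0.5 kcal/mol in eight cases of ten; a barrier by itself moves by 0.1 kcal/mol in the median, no further than a gap (0.2 kcal/mol); these numbers leave aside how near the continuum model comes to the truth. This pair's gap moves by 0.1 kcal/mol, within the allowance of 0.5 kcal/mol; the cyclopropyl member has the lower barrier in the gas phase and in the conductor-like model of acetonitrile alike: the order holds.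

How often such an estimate holds was counted on some computed cases of the class; for further cases it may hold less often.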